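`C[S@@:3](=[O:6])[CH2:1]/[CH:8]=[CH:9]/c1cccc(F)c1`

C9-O6 to make and C1-S3 to break: what does that take in `C[S@@:3](=[O:6])[CH2:1]/[CH:8]=[CH:9]/c1cccc(F)c1>>C[S:3][O:6][C@@H:9](c1cccc(F)c1)[CH:8]=[CH2:1]`?

The step drawn here, read from left to right, is a [2,3]-sigmatropic rearrangement of an allylic sulfoxide or selenoxide (the Mislow-Evans type).

Start with the reactant, `C[S@@:3](=[O:6])[CH2:1]/[CH:8]=[CH:9]/c1cccc(F)c1`. Its sulfur, S3, is a stereocentre as drawn and has three partners: a methyl group, O6 through a double bond, and C1, the methylene end of an allyl chain. C1 is joined to C8, and C8 is joined to C9 by a double bond drawn E. C9 carries a hydrogen and a phenyl ring with a fluorine meta to the chain.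

In the step, O6 forms its new bond to C9, at the aryl-bearing end of the chain, and C1-S3 breaks at the other end. C9-C8 drops to a single bond, C8-C1 rises to a double bond, and S3-O6 drops to a single bond. At the saddle point the reacting atoms form a ring of five atoms.

The product is `[CH2:1]=[CH:8][C@@H:9]([O:6][S:3]C)c1cccc(F)c1`. In it, S3 has two partners, the methyl group and O6. C9 is a stereocentre bearing O6, a hydrogen, the aryl group and C8, and C1 is a terminal methylene.

One level serves throughout, B3LYP-D3(BJ)/def2-SVP, and the energies are electronic; a barrier is counted from the reactant at its lowest located minimum; the structures are the gas-phase ones throughout, and a solvent model is laid on them in single-point calculations. The barrier of this step is 12.4 kcal/mol in the gas phase, 13.9 kcal/mol in a conductor-like polarizable continuum model of toluene: a change of +1.5 kcal/mol. Looking at all 157 counted steps of this class, the median shift of the barrier is +1.5 kcal/mol; eight of ten lie between +1.0 kcal/mol and +1.8 kcal/mol; this step belongs to those counted and lies within that span. Turning to a further step of this class, the barrier in the gas phase plus 1.5 kcal/mol serves as the estimate of the one in the conductor-like model of toluene, in most cases within 0.5 kcal/mol, the span's greatest distance from the median; the margin is on the shift alone, not on how true the continuum model is. Put to this step, the rule gives 12.4 kcal/mol plus 1.5 kcal/mol, or 13.9 kcal/mol: to the tenth the barrier computed in the conductor-like model of toluene; with nothing added the gap would be 1.5 kcal/mol.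

How often such an estimate holds was counted on some computed cases of the class; for further cases it may hold less often.

B3LYP-D3(BJ)/def2-SVP puts this step's gas-phase barrier too low: on the same geometries ωB97M-V/def2-TZVP gives 25.2 kcal/mol.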